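`CC(=O)O[C@H]1C[C@H:9]2[N:7]=[N:2][C@@H:1]1[CH:4]=[N:8]2`

Study notes on this bicyclic one. Groups come first. C1 carries N2, is bonded to C4, and has the ring carbon with the acetoxy group as its third heavy neighbour. C9 carries N7, is bonded to the ring nitrogen N8, and has a methylene as its third heavy neighbour. That methylene stands between C9 and the acetoxy-bearing carbon, and the acetoxy-bearing carbon is a direct neighbour of C1. N2 and N7 are joined by a double bond, and so are C4 and N8. Apart from its ring bonds, C4 carries only a hydrogen.

The step as drawn: `CC(=O)O[C@H]1C[C@H:9]2[N:7]=[N:2][C@@H:1]1[CH:4]=[N:8]2>>CC(=O)O[C@H]1C[CH:9]=[N:8][CH:4]=[CH:1]1.[N:2]#[N:7]`

As drawn, from left to right, this step is a retro-Diels-Alder loss of dinitrogen from the bicyclic adduct of an azine and an alkene.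

Reading the two sides against each other, C1-N2 and N7-C9 break. C1-C4 and C9-N8 each rise to a double bond, N8-C4 drops to a single bond, and N2-N7 leaves as the triple bond of `N#N`. The ring stays behind as `CC(=O)O[C@@H]1C=CN=CC1`, with the acetoxy group still on its carbon.

From the structures alone, the forecaster reasoned that six electrons would move in a cycle, so a single transition state on a one-stage path should connect the two ends. The forecaster argued that the strong triple bond and the new conjugation would give a large driving force, so the transition state should sit central on the path. The forecaster judged the two breaking bonds to be unequal. It reasoned that stretching C1-N2 would open up delocalisation through C4 and N8, while stretching N7-C9 would put radical or cationic character on a carbon next to an imine nitrogen. C1-N2 was therefore expected to run ahead of N7-C9 within the one stage. On the barrier, the forecaster thought that the emerging conjugation and the forming triple bond would ease the climb, but two bonds to nitrogen would still have to be largely broken.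

Now the path itself, with two questions to keep in mind: where the transition state lies, and how the two breaking bonds move relative to each other. For everything below, the level is B3LYP-D3(BJ)/def2-SVP in the gas phase and the energies are given in electronic energy, unless something else is named; a barrier is counted from the minimum at the reactant end of the path. Also, bond orders are Wiberg bond orders in the IAO basis and charges are IAO charges.

The things to watch at each point are the lengths and bond orders of the two bonds that tie the nitrogen unit to the ring. 4% into the stretch of the path in which the bonds change, the electronic energy at B3LYP-D3(BJ)/def2-SVP in the gas phase stands at 2.0 kcal/mol above the minimum at the reactant end of the path; C1-N2 is 1.62 Å long (bond order 0.84), N7-C9 is 1.58 Å long (0.86).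

Where does the transition state lie on this stretch? The transition state comes at 26% of the stretch of the path in which the bonds change. Regarding position, the blind forecast that the transition state would be central does not hold: judged by how far the bond changes have come, the transition state is early.

How high is it? The climb comes out as a 6.9 kcal/mol barrier in electronic energy above the minimum at the reactant end of the path at B3LYP-D3(BJ)/def2-SVP in the gas phase. Beside it stands a 10.3 kcal/mol barrier in electronic energy above the minimum at the reactant end of the path at ωB97M-V/def2-TZVP//B3LYP-D3(BJ)/def2-SVP in the gas phase. The blind forecast of 28.0 kcal/mol for the barrier in electronic energy above the minimum at the reactant end of the path at B3LYP-D3(BJ)/def2-SVP in the gas phase lies 21.1 kcal/mol over the calculated value.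

Next question: do the two carbon-nitrogen bonds change together or one after the other? C1-N2 and N7-C9 are about equally far along at the transition state. Along the stretch as a whole, C1-N2 is half changed at 33% of the stretch of the path in which the bonds change, and N7-C9 is half changed at 36% of that stretch. On the sequence, the blind forecast that C1-N2 would change before N7-C9 along the path stays open: the calculation does not settle it. Shape of the path next: the forecast that the path would run in one stage holds: along the path the bonds change in one stage.

One more look at the same two bonds, now beyond the transition state. 74% into the stretch of the path in which the bonds change, the electronic energy at B3LYP-D3(BJ)/def2-SVP in the gas phase stands at 13.0 kcal/mol below the minimum at the reactant end of the path; C1-N2 is 2.31 Å long (bond order 0.11), N7-C9 is 2.26 Å long (0.12).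

The point at 74% of that stretch is not the path's end: its energy stands 22.1 kcal/mol above the minimum at the product end of the path. For the whole step, the calculation gives a -35.1 kcal/mol reaction energy in electronic energy between the minima at the two ends of the path at B3LYP-D3(BJ)/def2-SVP in the gas phase.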